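`COC(=O)[C:6](C#N)=[N+:9]=[N-:1].OC[C:5]#[CH:3]`

Bonds to make: C6-C5 and N1-C3, in `COC(=O)[C:6](C#N)=[N+:9]=[N-:1].OC[C:5]#[CH:3]>>COC(=O)[C@:6]1(C#N)[N:9]=[N:1][CH:3]=[C:5]1CO`. As drawn, from left to right, this step is a 1,3-dipolar cycloaddition of a diazo compound to an alkyne. Nothing is drawn as breaking outright. C6-N9 drops to a single bond. C5-C3 starts as the triple bond of the alkyne and ends as a double bond in the ring. N9-N1 is drawn as a double bond on both sides of the arrow.

Now the partners. The diazo compound is `COC(=O)[C:6](C#N)=[N+:9]=[N-:1]`. Its carbon C6 carries a methyl ester group and a cyano group, and the diazo unit is the chain C6, N9, N1, with the formal plus charge on N9 and the formal minus charge on N1. The alkyne is `[CH:3]#[C:5]CO`, propargyl alcohol, with a triple bond at the end of the chain: C3 bears a hydrogen and C5 bears the hydroxymethyl group.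

The pairing as drawn joins the two ends of the diazo unit to the two alkyne carbons. C6, the carbon with the ester and cyano groups, bonds to C5, the carbon with the hydroxymethyl group. The terminal nitrogen N1 bonds to C3, the carbon with the hydrogen. At the saddle point the reacting atoms C6, N9, N1, C3 and C5 form a ring of five atoms, and the ester carbonyl group there is s-cis to the reacting C6-N9 double bond.

New in the product, `COC(=O)[C@:6]1(C#N)[N:9]=[N:1][CH:3]=[C:5]1CO`, is a five-membered ring closed by C6-C5 and N1-C3, and the formal charges are gone. C6 now bears the ester group, the cyano group, N9 and C5, all through single bonds, and is drawn with a defined configuration. C5 keeps the hydroxymethyl group and C3 keeps its hydrogen.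

Gas phase, electronic energies, barriers from the separated molecules; the geometries come from B3LYP-D3(BJ)/def2-SVP. From B3LYP/def2-SVP to B3LYP-D3(BJ)/def2-SVP this step's barrier goes from 21.4 kcal/mol to 12.5 kcal/mol: by -8.9 kcal/mol. The class's own record, 226 steps computed alike: a median move of -7.9 kcal/mol, eight of ten from -9.7 kcal/mol to -6.2 kcal/mol: this step lies inside that span. What to allow for on a next step of this class computed alike: 1.8 kcal/mol around the barrier at B3LYP/def2-SVP with the class's median added, as in eight of ten or more of these steps. On this step itself 21.4 kcal/mol with the median added gives 13.5 kcal/mol, 1.0 kcal/mol from the 12.5 kcal/mol at B3LYP-D3(BJ)/def2-SVP: within that allowance.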